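`CC[c:4]1o[cH:6][cH:7][cH:2]1.Clc1ccccc1[CH:8]=[O:1]`

An ethyl group sits on C4, the furan carbon next to the ring oxygen. C6, the carbon on the other side of that oxygen, carries a hydrogen. C8, the aldehyde carbon, bears a benzene ring with a chlorine on the position next to it.

What do these two molecules do? The reaction as drawn is `CC[c:4]1o[cH:6][cH:7][cH:2]1.Clc1ccccc1[CH:8]=[O:1]>>CC[C@:4]12O[C@H:6]([CH:7]=[CH:2]1)[O:1][C@H:8]2c1ccccc1Cl`. C4-C8 forms, and C6-O1 forms in the same step. C8-O1 drops to a single bond, and C2-C7 rises to a double bond. The reacting atoms form a ring of six atoms at the exo transition state.

As drawn, from left to right, this step is a hetero-Diels-Alder reaction of a diene with a heterodienophile.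

What should such a step cost? The forecaster reasoned that a carbonyl group was a poor dienophile without a catalyst. It expected the furan ring to give up its aromatic stabilisation as well. Both costs should appear in the barrier. The forecaster reasoned that these losses and the new bridge would largely offset the gain from turning two pi bonds into two sigma bonds. The product should then sit close to the separated molecules, on the downhill side.

How high is the barrier, then? In what follows, energies are given in electronic energy at ωB97M-V/def2-TZVP//B3LYP-D3(BJ)/def2-SVP in the gas phase and a barrier is counted from the separated molecules, unless something else is named. The calculation finds a barrier that comes to 22.2 kcal/mol above the separated molecules, in electronic energy at ωB97M-V/def2-TZVP//B3LYP-D3(BJ)/def2-SVP in the gas phase. The blind forecast of 31.0 kcal/mol for the barrier in electronic energy above the separated molecules at ωB97M-V/def2-TZVP//B3LYP-D3(BJ)/def2-SVP in the gas phase came out 8.8 kcal/mol too high.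

What does the kind of energy do to this figure? Taking in the vibrational ground state brings a barrier that comes to 23.6 kcal/mol above the separated molecules, in electronic energy with zero-point energy at ωB97M-V/def2-TZVP//B3LYP-D3(BJ)/def2-SVP in the gas phase. Next comes a barrier that comes to 22.9 kcal/mol above the separated molecules, in enthalpy at ωB97M-V/def2-TZVP//B3LYP-D3(BJ)/def2-SVP in the gas phase. The free energy opens with a barrier that comes to 37.7 kcal/mol above the separated molecules, in free energy (harmonic, 1 atm) at ωB97M-V/def2-TZVP//B3LYP-D3(BJ)/def2-SVP in the gas phase. Its treatment of the low modes brings a barrier that comes to 38.3 kcal/mol above the separated molecules, in free energy (low modes after Grimme, 1 atm) at ωB97M-V/def2-TZVP//B3LYP-D3(BJ)/def2-SVP in the gas phase.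

The standard state of a free energy says at which pressure or concentration each molecule is counted: a gas at a fixed pressure, a dissolved species at a fixed concentration. On the concentration scale the harmonic treatment stands at a barrier that comes to 35.8 kcal/mol above the separated molecules, in free energy (harmonic, 1 M) at ωB97M-V/def2-TZVP//B3LYP-D3(BJ)/def2-SVP in the gas phase. The low-mode treatment there stands at a barrier that comes to 36.4 kcal/mol above the separated molecules, in free energy (low modes after Grimme, 1 M) at ωB97M-V/def2-TZVP//B3LYP-D3(BJ)/def2-SVP in the gas phase.

From where is the climb counted? The two partners also form a complex, the minimum at the reactant end of the path. From that zero the calculation has a barrier that comes to 28.8 kcal/mol above the complex of the two partners, in electronic energy at ωB97M-V/def2-TZVP//B3LYP-D3(BJ)/def2-SVP in the gas phase. Its counterpart on the free-energy side is a barrier that comes to 31.2 kcal/mol above the complex of the two partners, in free energy (low modes after Grimme, 1 M) at ωB97M-V/def2-TZVP//B3LYP-D3(BJ)/def2-SVP in the gas phase.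

Where does the step lead? The two sides differ by a 0.4 kcal/mol reaction energy between the separate, relaxed molecules of the two sides, in electronic energy at ωB97M-V/def2-TZVP//B3LYP-D3(BJ)/def2-SVP in the gas phase. The blind forecast of -3.0 kcal/mol for the reaction energy in electronic energy between the separate, relaxed molecules of the two sides at ωB97M-V/def2-TZVP//B3LYP-D3(BJ)/def2-SVP in the gas phase came out 3.4 kcal/mol too low. The path itself spans a 7.0 kcal/mol reaction energy between the minima at the two ends of the path, in electronic energy at ωB97M-V/def2-TZVP//B3LYP-D3(BJ)/def2-SVP in the gas phase. The geometry level has a 14.2 kcal/mol reaction energy between the minima at the two ends of the path, in electronic energy at B3LYP-D3(BJ)/def2-SVP in the gas phase.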